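The bonds to be made and broken in `N#C[C:4]1(C#N)[CH:2]=[CH:6][CH:3]=[CH:7][CH2:5][S:1]1(=O)=O>>N#C[C:4](C#N)=[CH:2]/[CH:6]=[CH:3]\[CH:7]=[CH2:5].O=[S:1]=O` are read from the labels: C4-S1 and C5-S1 break, and every pair of carbon atoms joined in the open chain is already joined in the ring. As drawn, from left to right, this step is a cheletropic loss of sulfur dioxide from a 2,7-dihydrothiepine 1,1-dioxide to a hexa-1,3,5-triene whose middle double bond is cis along the chain. The reactant has a seven-membered ring of six carbons and one sulfur. Read round from sulfur, the ring atoms run S1, C4, C2, C6, C3, C7, C5 and back to S1. S1 bears two oxygens, each drawn with a double bond, and these stay on it, so the sulfur leaves the ring as sulfur dioxide. C4 is a quaternary carbon: it bears two cyano groups and no hydrogen, and its ring neighbours are S1 and C2. C5 is a methylene carbon: it bears two hydrogens, and its ring neighbours are S1 and C7. The two carbons on sulfur differ as drawn: both cyano groups stand on C4, and C5 has none. C2, C6, C3 and C7 each bear one hydrogen. C2 stands next to the carbon with the cyano groups, C7 next to the methylene carbon, and C6 and C3 stand in the middle of this four-carbon stretch. In the ring, C2-C6 and C3-C7 are drawn double, while C4-C2, C6-C3 and C7-C5 are drawn single. The open chain shows the reverse. C4-C2 rises to a double bond, C6-C3 rises to a double bond and C7-C5 rises to a double bond. C2-C6 drops to a single bond and C3-C7 drops to a single bond. The chain then runs C4, C2, C6, C3, C7, C5, with three double bonds alternating with two single bonds. One terminus, C4, carries both cyano groups; the other terminus, C5, is a methylene end with its two hydrogens. The cyano groups themselves are drawn alike on both sides, and the two oxygens on S1 are too. The whole change, the two breaking bonds and the shifted double bonds, is drawn as one step with two products, the triene and sulfur dioxide. How far a bond has come means the share that it has made of its change in Wiberg bond order between the path's two ends; energies are electronic, at B3LYP-D3(BJ)/def2-SVP, in the gas phase, counted from the minimum at the reactant end of the path. This step's barrier is 8.9 kcal/mol and its reaction energy -9.3 kcal/mol. At the saddle point C4-S1 measures 2.52 Å (bond order 0.17) and C5-S1 measures 2.17 Å (bond order 0.40). The 106 steps of its class, computed alike, have a median of 64% for how far the two breaking bonds have come at the saddle point, and eight of ten lie between 59% and 67%; here it is 56% on the mean: this step lies under the lower end of that span. Of these steps the half with a reaction energy of +12.3 kcal/mol or under has its saddle points at a median of 63%, the other half at 65%: 2 points apart, the less uphill half the less far along, but step by step the tie is weak (a correlation of +0.47 between reaction energy and progress; under +0.50): in this class the two halves do not part clearly; this step is of the less uphill half. Its class beside two others computed alike, in the order of their median reaction energies; each gives that median and the median of how far the bonds have come at the saddle points: 108 steps of the kind a 1,5-electrocyclisation of an N-vinyl nitrile imine: -39.9 kcal/mol, 26%; 66 steps of the kind a 1,3-dipolar cycloaddition of a nitrile sulfide to a carbonyl group: -23.5 kcal/mol, 32%; this step's own class, 106 steps: +12.3 kcal/mol, 64%. Within 5 points of the median of this step's class: there lie eight of ten or more of its steps, and so much a next step of the class has to allow for. On the same geometries the more reliable ωB97M-V/def2-TZVP gives this step a barrier of 24.1 kcal/mol and a reaction energy of -1.2 kcal/mol. At ωB97M-V/def2-TZVP the median reaction energy for this step's class would be about +22 kcal/mol in place of +12.3 kcal/mol. At ωB97M-V/def2-TZVP the median reaction energy for the 1,5-electrocyclisation of an N-vinyl nitrile imine would be about -51 kcal/mol in place of -39.9 kcal/mol. At ωB97M-V/def2-TZVP the median reaction energy for the 1,3-dipolar cycloaddition of a nitrile sulfide to a carbonyl group would be about -36 kcal/mol in place of -23.5 kcal/mol.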